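`C[C:8](C)=[S+:5][O-:6].COC[C:3](C(=O)OC)=[CH2:2]`

What changes at the reacting atoms when this sulfine adds to this alkene, and how high is the barrier of the step? Two methyl groups sit on C8 of `C[C:8](C)=[S+:5][O-:6]`, the carbon end of the sulfine; C8 is drawn doubly bonded to S5, which bears a formal positive charge and carries O6 with a formal negative charge. In the alkene `COC[C:3](C(=O)OC)=[CH2:2]`, C3 bears a methyl ester group and a methoxymethyl group, while C2 is a methylene end with two hydrogens and no other group. The product is `COC[C@@:3]1(C(=O)OC)[O:6][S:5][C:8](C)(C)[CH2:2]1`. As drawn, from left to right, this step is a 1,3-dipolar cycloaddition of a sulfine (a thiocarbonyl oxide) to an alkene. The sulfine brings three atoms in a row, C8, S5 and O6, and the alkene brings two, C2 and C3. Two bonds form: C8-C2 joins the carbon end of the sulfine to the methylene end of the alkene, and O6-C3 joins the oxygen end to the alkene carbon that bears the two substituents. C8-S5 drops to a single bond, and C2-C3 drops to a single bond. S5-O6 is drawn as a single bond on both sides of the arrow. The transition state is endo, with the ester carbonyl group s-cis to the C2-C3 double bond, and at this saddle point the reacting atoms C8, S5, O6, C3 and C2 form a ring of five atoms. New in the product is a five-membered ring of O6, S5, C8, C2 and C3, drawn with formal charges on none of its atoms. C8 now bears S5, C2 and its two methyl groups. C3 now bears O6, C2, the ester group and the methoxymethyl group, and it is drawn as a stereocentre of one defined configuration. Both barriers are electronic energies in the gas phase, counted from the separated molecules, on geometries from B3LYP-D3(BJ)/def2-SVP. The barrier of this step: 5.1 kcal/mol at B3LYP-D3(BJ)/def2-SVP; 15.1 kcal/mol at B3LYP-D3(BJ)/def2-TZVP; the move, +10.0 kcal/mol. For that change the class's median is +9.3 kcal/mol over 423 steps computed alike; eight of ten lie between +7.8 kcal/mol and +11.0 kcal/mol; this step lies inside that span. Add the class's median to a barrier at B3LYP-D3(BJ)/def2-SVP: in eight of ten or more of these steps the sum lay within 1.7 kcal/mol of the barrier at B3LYP-D3(BJ)/def2-TZVP; on a next step of the class allow for as much. This step's own sum, 14.4 kcal/mol, misses its barrier at B3LYP-D3(BJ)/def2-TZVP by 0.7 kcal/mol: within the allowance.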